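Start with the groups on the reacting atoms, and read them off the reaction as drawn: `CC(=O)[C:2](C)=[N+:1]=[N-:4].C[C:3]#[C:6]Br>>CC(=O)[C@:2]1(C)[N:1]=[N:4][C:3](C)=[C:6]1Br`. As drawn, from left to right, this step is a 1,3-dipolar cycloaddition of a diazo compound to an alkyne. What sits on the left? The diazo compound `CC(=O)[C:2](C)=[N+:1]=[N-:4]` has its carbon C2 carrying an acetyl group and a methyl group. C2 is double-bonded to N1, which is in turn double-bonded to the terminal nitrogen N4; N1 bears the formal plus charge and N4 the formal minus charge. And the partner? In the alkyne `C[C:3]#[C:6]Br`, C3 carries a methyl group, C6 carries a bromine atom, and a triple bond joins C3 to C6. What stands on the right? The product `CC(=O)[C@:2]1(C)[N:1]=[N:4][C:3](C)=[C:6]1Br` is a single molecule with no formal charges, built on a five-membered ring of three carbons and two nitrogens, in the sequence C2, N1, N4, C3, C6. Which bonds are new? Two of them: C2-C6 forms and N4-C3 forms. Which are gone? None, as the step breaks no bond. C2-N1 drops to a single bond, and C3-C6 is a double bond on this side. C2 is a stereocentre in the product, drawn with one configuration. The geometries come from B3LYP-D3(BJ)/def2-SVP and stay the same at both levels; the comparison is of electronic energies in the gas phase; each reaction energy is taken between the separate, relaxed molecules of the two sides. This step's reaction energy reads -48.3 kcal/mol at M06-2X/def2-TZVP and -54.8 kcal/mol at ωB97M-V/def2-TZVP; the shift is -6.5 kcal/mol. Over 479 counted steps of this class, the median shift is -5.3 kcal/mol, with eight of ten between -6.2 kcal/mol and -4.4 kcal/mol; this step, one of those counted, lies under that span. With a further step of this class in hand, its reaction energy at M06-2X/def2-TZVP less 5.3 kcal/mol stands for the one at ωB97M-V/def2-TZVP, give or take 0.9 kcal/mol, that span's farthest reach from its median; that margin is on the change of level alone. Applied to this step, the rule turns -48.3 kcal/mol into -53.6 kcal/mol (less 5.3 kcal/mol), where ωB97M-V/def2-TZVP gives -54.8 kcal/mol; the two values lie 1.2 kcal/mol apart, outside the margin.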